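`O=CC[C:2](CC=O)=[O+:8][O-:7].CC(C)[OH:9]`

Let us begin with what stands on the board. In one partner, C2 carries two identical arms, each a methylene group leading to an aldehyde group, and C2 is double-bonded to O8. O8 bears a formal positive charge and is bonded to O7, which bears a formal negative charge. In the other partner, O9 carries H9 and sits on a carbon with two methyl groups. Written out, the step is `O=CC[C:2](CC=O)=[O+:8][O-:7].CC(C)[OH:9]>>CC(C)[O:9][C:2](CC=O)(CC=O)[O:8][OH:7]`.

As drawn, from left to right, this step is an addition of the O-H bond of a single water or alcohol molecule across a carbonyl oxide, computed in the gas phase.

We read across the arrow. Two bonds form, C2-O9 and O7-H9, and O9-H9 breaks. C2-O8 drops to a single bond. C2 has three neighbours on the left and four on the right, and the formal charges on O7 and O8 are gone on the right. So H9 travels from O9 to O7, and O8 leads on through O7 to H9 in the new molecule. The two arms on C2 stay as drawn on both sides of the arrow.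

Two conventions go on the board now. Unless something else is named, barriers are counted from the complex of the two partners and given in electronic energy, in the gas phase, at B3LYP-D3(BJ)/def2-SVP. The bond orders are of Wiberg's kind, in the IAO basis and the charges are IAO charges. The path runs in one stage.

We put up C2-O9, O7-H9 and O9-H9 side by side and look at these three bonds. 1% into the stretch of the path in which the bonds change, the electronic energy at B3LYP-D3(BJ)/def2-SVP in the gas phase stands at 5.8 kcal/mol above the complex of the two partners; C2-O9 is 2.33 Å long (bond order 0.12), O7-H9 is 1.73 Å long (0.13), O9-H9 is 1.00 Å long (0.74).

Where does the transition state lie? 36% of the stretch of the path in which the bonds change lies before the transition state. The climb to it comes out as a barrier that comes to 8.6 kcal/mol in electronic energy above the complex of the two partners at B3LYP-D3(BJ)/def2-SVP in the gas phase. Beside it stands a barrier that comes to 7.2 kcal/mol in electronic energy above the complex of the two partners at ωB97M-V/def2-TZVP//B3LYP-D3(BJ)/def2-SVP in the gas phase.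

How far have the three forming and breaking bonds come there? Early or late is judged here by the bond orders: on average the three forming and breaking bonds have come 28% of their way at the transition state (early under 40%, late over 60%), which makes it early; the place on the way, in per cent of the stretch, is a second measure.

Do the bonds change together or one after the other? Along the path O7-H9 and O9-H9 change together.

How does C2-O9 stand beside those two? C2-O9 is half changed at 44% of the stretch of the path in which the bonds change; O7-H9 is half changed at 43% of that stretch; O9-H9 is half changed at 44% of that stretch.

Now we return to C2-O9, O7-H9 and O9-H9 once more, with H9 and O9 as the atoms to watch. 97% into the stretch of the path in which the bonds change, the electronic energy at B3LYP-D3(BJ)/def2-SVP in the gas phase stands at 22.0 kcal/mol below the complex of the two partners; C2-O9 is 1.44 Å long (bond order 0.93), O7-H9 is 0.98 Å long (0.80), O9-H9 is 1.85 Å long (0.07).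

The path goes on beyond the point at 97% of that stretch: the energy there is still 4.0 kcal/mol above the minimum at the product end of the path. The calculation gives a -26.0 kcal/mol reaction energy in electronic energy between the minima at the two ends of the path at B3LYP-D3(BJ)/def2-SVP in the gas phase.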